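On seeing `CC(=O)[C@@H]1[CH2:4][N:1]1C` and `CC(=O)[C@@H]1[CH-:4][NH+:1]1C`, the forecaster thought of a hydrogen that would cross one edge of the three-membered ring unaided. The drawn structures show the frame: N1 and C4 are bonded ring neighbours, N1 bears a methyl group, and the acetyl group stands on the other ring carbon. In the labelled reaction `CC(=O)[C@H]1[N:1](C)[CH2:4]1>>CC(=O)[C@H]1[NH+:1](C)[CH-:4]1` the C4-H4 bond breaks and the N1-H4 bond forms, which leaves a formal positive charge on N1 and a formal negative charge on C4.

The forecaster reasoned that the acetyl group could not take up the negative charge on C4 from its place on the other ring carbon. It reasoned that only the neighbouring positive nitrogen would steady that charge. A product with opposite charges on adjacent atoms was expected to lie high above the reactant in a medium that offers no help, and the forecaster concluded that the transition state would be late. The forecaster pictured H4 bridging two atoms that are already bonded to each other, and it expected poor overlap with both partners. The forecaster argued that the short separation of N1 and C4 would keep both partial bonds from stretching much, and it expected H4 to lie closer to nitrogen than to carbon. From the costly product and the bridged hydrogen the forecaster inferred the height that the barrier should have.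

The geometry comes first. At the start the calculation gives C4-H4 measuring 1.10 Å at the reactant end of the path. The three reacting atoms form a ring at the saddle point, where the calculation places N1-H4 at 1.15 Å and C4-H4 at 1.41 Å at the transition state. The transfer ends with N1-H4 measuring 1.02 Å at the product end of the path. According to the calculation, along the path the bonds change in one stage.

How far the electrons have moved at the saddle point is the next question; the bond orders are of Wiberg's kind, in the IAO basis and the charges are IAO charges, at B3LYP-D3(BJ)/def2-SVP. The calculation gives N1-H4 with a bond order of 0.54 at the transition state and C4-H4 with a bond order of 0.35. Over both bonds, the two forming and breaking bonds have made 62% of their change in bond order on average. The carbon starts with a charge of -0.16 e on C4 at the reactant end of the path, and the calculation then gives a charge of -0.37 e on C4 at the transition state. For the migrating hydrogen the calculation gives a charge of 0.14 e on H4 at the reactant end of the path and a charge of 0.27 e on H4 at the transition state.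

Now the energies can be asked for, and what follows is electronic energy at M06-2X/def2-TZVP on geometries from B3LYP-D3(BJ)/def2-SVP in the gas phase wherever nothing else is named, with each barrier counted from the minimum at the reactant end of the path. For the ylide against the aziridine the calculation gives a reaction energy of 51.0 kcal/mol in electronic energy between the minima at the two ends of the path at M06-2X/def2-TZVP//B3LYP-D3(BJ)/def2-SVP in the gas phase. For the climb, the calculation finds that the same saddle point gives a barrier in electronic energy above the minimum at the reactant end of the path in the gas phase of 69.5 kcal/mol at B3LYP-D3(BJ)/def2-SVP, 67.9 kcal/mol at ωB97M-V/def2-TZVP and 69.9 kcal/mol at M06-2X/def2-TZVP.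

The guesses can now be taken one by one. On the position of the saddle point along the path, the blind forecast that the transition state would be late holds: this is a late transition state. On the bond to nitrogen, the blind forecast of 1.30 Å for N1-H4 at the transition state came out 0.15 Å too long, which counts as a hit. On the bond to carbon, the forecast of 1.40 Å for C4-H4 came out 0.01 Å too short, which counts as a hit. On the energy, the blind forecast of 62.0 kcal/mol for the barrier in electronic energy above the minimum at the reactant end of the path at M06-2X/def2-TZVP//B3LYP-D3(BJ)/def2-SVP in the gas phase came out 7.9 kcal/mol too low.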